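`[CH:7]#[N+:8][NH-:1].C/[CH:5]=[CH:3]/C#N>>C[C@@H:5]1[CH:7]=[N:8][NH:1][C@H:3]1C#N`

`[CH:7]#[N+:8][NH-:1].C/[CH:5]=[CH:3]/C>>C[C@@H:5]1[CH:7]=[N:8][NH:1][C@H:3]1C`

One class holds both reactions shown: taken from left to right as drawn, either one is a 1,3-dipolar cycloaddition of a nitrile imine to an alkene.

The cyano member and the methyl member share the same nitrile imine on the left-hand side: a chain of C7, N8 and N1, with a triple bond from C7 to N8, a positive charge on N8 and a negative charge on N1. Beside it stands an alkene, with its double bond between C5 and C3 and a methyl group on C5. The right-hand side of each reaction is one neutral molecule, a five-membered ring of C5, C7, N8, N1 and C3. Two bonds form, C7-C5 and N1-C3. C5-C3 drops to a single bond, and C7-N8, triple on the left, is double on the right. The one changed group stands on C3: a cyano group in the cyano member, a methyl group in the methyl member. On both sides it sits directly on C3, an atom whose bonds change: on the alkene carbon at the left, and on the ring carbon bonded to N1 at the right.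

The structures of reactants and products were optimised once, at B3LYP-D3(BJ)/def2-SVP, and both levels use them; for both members the reaction energy is taken between the separate, relaxed molecules of the two sides, right-hand side less left-hand side; the four reaction energies are electronic energies, computed for the gas phase; lower means further towards the negative; at 1.0 kcal/mol or less apart, two reaction energies are too close to call. At M06-2X/def2-TZVP, -59.8 kcal/mol is computed as the reaction energy of the cyano member, -64.5 kcal/mol as that of the methyl member; the two differ by 4.7 kcal/mol, with the methyl member the lower. The cyano member has a reaction energy of -63.2 kcal/mol at ωB97M-V/def2-TZVP, the methyl member one of -67.7 kcal/mol, so that the methyl member lies 4.5 kcal/mol lower. Run the methyl member's reaction forwards and the cyano member's backwards, on paper: the energy of that exchange is the methyl member's reaction energy less the cyano member's. From M06-2X/def2-TZVP to ωB97M-V/def2-TZVP, -3.4 kcal/mol is the shift of the cyano member's reaction energy and -3.2 kcal/mol that of the methyl member's: the difference goes from -4.7 kcal/mol to -4.5 kcal/mol, a change of 0.2 kcal/mol. For 149 pairs from 178 reactions of the class, the median sizes are 3.3 kcal/mol for the shift of a reaction energy and 0.2 kcal/mol for the change of a difference; in eight pairs out of ten the change stays at 0.5 kcal/mol or less; 97 pairs can be ranked at M06-2X/def2-TZVP, and at ωB97M-V/def2-TZVP the ranking is unchanged in 94, reversed in none and lost, as too close, in 3; that count includes this pair. On a further pair from this class, take the difference at ωB97M-V/def2-TZVP to be its value at M06-2X/def2-TZVP: within 0.5 kcal/mol of that value eight times out of ten; the lower member stays the lower in 94 of 97 pairs that can be ranked; for a single reaction energy the median shift is 3.3 kcal/mol, two times the difference's 0.2 kcal/mol or more; the accuracy of either level is not what these counts test. In this pair the difference changes by 0.2 kcal/mol, within the rule's 0.5 kcal/mol; the methyl member stays the lower member, at M06-2X/def2-TZVP and at ωB97M-V/def2-TZVP.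

How often such an estimate holds was counted on some computed cases of the class; for further cases it may hold less often.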